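In `CO[C:7]1=[CH:1][CH:3]=[CH:2]C1`, a five-membered carbon ring, a methoxy group stands on C7, and C7 carries a double bond to C1. C3 and C2 share the second double bond, and a methylene group closes the ring between C2 and C7. In `c1coc([CH:6]=[O:4])n1`, C6 is an aldehyde carbon double-bonded to O4, and it stands on the carbon of an oxazole ring that lies between the ring oxygen and the ring nitrogen. The reaction as drawn is `CO[C:7]1=[CH:1][CH:3]=[CH:2]C1.c1coc([CH:6]=[O:4])n1>>CO[C@@:7]12C[C@@H:2]([CH:3]=[CH:1]1)[O:4][C@H:6]2c1ncco1`. The step drawn here, read from left to right, is a hetero-Diels-Alder reaction of a diene with a heterodienophile. Two bonds form, C7-C6 and C2-O4. C1-C3 rises to a double bond, while C7-C1, C3-C2 and C6-O4 each drop to a single bond. In the product, C7 still bears the methoxy group and C6 still bears the oxazole ring.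

At the saddle point the reacting atoms form a ring of six atoms, and the shape is endo. That saddle point and the minima on both sides were optimised at B3LYP-D3(BJ)/def2-SVP in the gas phase, and every other level named here is a single point on those optimised structures. How high is the barrier at the level of the optimisation? What does each other level give for this saddle point, and what for the reaction energy? How far does each barrier lie from the value at the level of the optimisation?

What follows is electronic energy at B3LYP-D3(BJ)/def2-SVP in the gas phase, with each barrier counted from the separated molecules, wherever nothing else is named. For this step the calculation arrives at a 15.0 kcal/mol barrier above the separated molecules, in electronic energy at B3LYP-D3(BJ)/def2-SVP in the gas phase. The single point with the dispersion term left out carries a 23.9 kcal/mol barrier above the separated molecules, in electronic energy at B3LYP/def2-SVP//B3LYP-D3(BJ)/def2-SVP in the gas phase. One basis set on from there, the saddle point stands at a 14.1 kcal/mol barrier above the separated molecules, in electronic energy at B3LYP-D3(BJ)/6-31G(d)//B3LYP-D3(BJ)/def2-SVP in the gas phase. Another basis set supplies a 19.6 kcal/mol barrier above the separated molecules, in electronic energy at B3LYP-D3(BJ)/def2-TZVP//B3LYP-D3(BJ)/def2-SVP in the gas phase. A second functional family enters with a 17.5 kcal/mol barrier above the separated molecules, in electronic energy at ωB97X-D/def2-SVP//B3LYP-D3(BJ)/def2-SVP in the gas phase. The remaining single point yields an 18.5 kcal/mol barrier above the separated molecules, in electronic energy at ωB97M-V/def2-TZVP//B3LYP-D3(BJ)/def2-SVP in the gas phase.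

Now the reaction energies. The level of the optimisation returns a reaction energy that comes to -4.0 kcal/mol between the separate, relaxed molecules of the two sides, in electronic energy at B3LYP-D3(BJ)/def2-SVP in the gas phase. In the same order of levels there stands a reaction energy that comes to 4.7 kcal/mol between the separate, relaxed molecules of the two sides, in electronic energy at B3LYP/def2-SVP//B3LYP-D3(BJ)/def2-SVP in the gas phase. Then comes a reaction energy that comes to -4.9 kcal/mol between the separate, relaxed molecules of the two sides, in electronic energy at B3LYP-D3(BJ)/6-31G(d)//B3LYP-D3(BJ)/def2-SVP in the gas phase. The calculation continues with a reaction energy that comes to 2.4 kcal/mol between the separate, relaxed molecules of the two sides, in electronic energy at B3LYP-D3(BJ)/def2-TZVP//B3LYP-D3(BJ)/def2-SVP in the gas phase. Next stands a reaction energy that comes to -9.4 kcal/mol between the separate, relaxed molecules of the two sides, in electronic energy at ωB97X-D/def2-SVP//B3LYP-D3(BJ)/def2-SVP in the gas phase. The series closes with a reaction energy that comes to -8.0 kcal/mol between the separate, relaxed molecules of the two sides, in electronic energy at ωB97M-V/def2-TZVP//B3LYP-D3(BJ)/def2-SVP in the gas phase.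

What separates each barrier from the one at the level of the optimisation? At B3LYP-D3(BJ)/def2-SVP, in electronic energy, the D3(BJ) dispersion term lowers the barrier, counted from the separated molecules, by 8.9 kcal/mol. Taking the basis sets in turn, in electronic energy in the gas phase, the change from B3LYP-D3(BJ)/def2-SVP to B3LYP-D3(BJ)/6-31G(d)//B3LYP-D3(BJ)/def2-SVP moves the barrier, counted from the separated molecules, by 0.9 kcal/mol: the two values count as about the same. In the next case, in electronic energy in the gas phase, the change from B3LYP-D3(BJ)/def2-SVP to B3LYP-D3(BJ)/def2-TZVP//B3LYP-D3(BJ)/def2-SVP raises the barrier, counted from the separated molecules, by 4.6 kcal/mol. Then, in electronic energy in the gas phase, the change from B3LYP-D3(BJ)/def2-SVP to ωB97X-D/def2-SVP//B3LYP-D3(BJ)/def2-SVP raises the barrier, counted from the separated molecules, by 2.5 kcal/mol. Finally, in electronic energy in the gas phase, the change from B3LYP-D3(BJ)/def2-SVP to ωB97M-V/def2-TZVP//B3LYP-D3(BJ)/def2-SVP raises the barrier, counted from the separated molecules, by 3.5 kcal/mol.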